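The groups on and next to the reacting atoms stand in the drawing itself: `Fc1ccc([C:2]#[N+:3][O-:4])cc1.C[C:7]1=[CH:5]C1>>C[C@:7]12C[C@H:5]1[O:4][N:3]=[C:2]2c1ccc(F)cc1`. The step drawn here, read from left to right, is a 1,3-dipolar cycloaddition of a nitrile oxide to an alkene.

What does the nitrile oxide `[O-:4][N+:3]#[C:2]c1ccc(F)cc1` carry at its reacting atoms? Its carbon C2 bears a fluorophenyl ring, with the fluorine para to C2, and has no hydrogen. A triple bond joins C2 to N3. N3 carries the positive formal charge and is bonded to O4, which carries the negative formal charge and has no other neighbour.

What does the alkene `C[C:7]1=[CH:5]C1` carry? Its double bond C7-C5 lies inside a three-membered carbon ring, and an unlabelled methylene carbon bonded to both C7 and C5 completes that ring. C7 bears the methyl group. C5 bears one hydrogen.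

Which atoms become bonded? The new bond C2-C7 forms at the carbon with the methyl group. The new bond O4-C5 forms at the carbon with the hydrogen. Two bonds form, and at the transition state the reacting atoms make a ring of five atoms.

What becomes of the multiple bonds? C2-N3 drops to a double bond, and C7-C5 drops to a single bond. No bond breaks, and the three-membered ring stays in place.

What is new in the product `C[C@:7]12C[C@H:5]1[O:4][N:3]=[C:2]2c1ccc(F)cc1`? A five-membered ring of C2, N3, O4, C5 and C7 now shares the C7-C5 bond with the three-membered ring. C7 bears four carbons, C5 bears O4 and its hydrogen, and the drawn product has no formal charges.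

Electronic energies in the gas phase, barriers from the separated molecules; both levels on geometries from B3LYP-D3(BJ)/def2-SVP. From B3LYP-D3(BJ)/def2-SVP to ωB97M-V/def2-TZVP this step's barrier goes from 7.9 kcal/mol to 11.9 kcal/mol: by +4.0 kcal/mol. Of its class 1,455 steps are computed alike: for them that move has a median of +4.9 kcal/mol, and eight of ten lie between +3.8 kcal/mol and +5.7 kcal/mol: this step lies inside that span. For a next step of this class computed alike: add the class's median to the barrier at B3LYP-D3(BJ)/def2-SVP and allow for 1.1 kcal/mol: in eight of ten or more of these steps the sum lay that near the barrier at ωB97M-V/def2-TZVP. This step's own sum, 12.8 kcal/mol, misses its barrier at ωB97M-V/def2-TZVP by 0.9 kcal/mol: within the allowance; without the median added the miss is 4.0 kcal/mol; this step is itself among the 1,455 steps counted.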